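I start with the drawing: `C[C:8]#[N+:6][CH-:10]/[C:9](C)=[C:5](/c1cc(F)cc(F)c1)[CH3:7]>>C/[CH:8]=[N:6]/[CH:10]=[C:9](/C)[C:5](c1cc(F)cc(F)c1)=[CH2:7]`. C8 is the nitrile carbon, and it carries a methyl group. N6 stands next to it and holds the formal positive charge. C10 holds the formal negative charge and one hydrogen. C9 carries a methyl group of its own and is double-bonded to C5. C5 bears a difluorophenyl ring and the methyl carbon C7. H7 sits on C7.

Now I compare the two sides. The H7-C8 bond forms. The H7-C7 bond breaks. C7-C5 rises to a double bond. C5-C9 drops to a single bond. C9-C10 rises to a double bond. N6-C8 drops from a triple to a double bond.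

The step drawn here, read from left to right, is a [1,6] shift of hydrogen from a methyl group, cis to the dipole on the far carbon of the vinyl group, to the nitrile carbon of a C-vinyl nitrile ylide, giving a 2-azatriene.

My questions are plain. How high is the climb to the saddle point? Does that height move when I change the kind of energy? Does it move when I keep the geometries and change the level? Where does the step end?

I fix the convention before I touch an energy. The level is ωB97M-V/def2-TZVP//B3LYP-D3(BJ)/def2-SVP in the gas phase, the energies are given in electronic energy and a barrier is counted from the reactant at its lowest located minimum, unless something else is named. On that basis the step has a 13.9 kcal/mol barrier at ωB97M-V/def2-TZVP//B3LYP-D3(BJ)/def2-SVP in the gas phase, in electronic energy, above the reactant at its lowest located minimum.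

I go through the kinds of energy in turn. With zero-point energy, I get an 11.8 kcal/mol barrier at ωB97M-V/def2-TZVP//B3LYP-D3(BJ)/def2-SVP in the gas phase, in electronic energy with zero-point energy, above the reactant at its lowest located minimum. Enthalpy comes next, and the calculation has a 10.8 kcal/mol barrier at ωB97M-V/def2-TZVP//B3LYP-D3(BJ)/def2-SVP in the gas phase, in enthalpy, above the reactant at its lowest located minimum. Free energy is my next stop, with a 13.7 kcal/mol barrier at ωB97M-V/def2-TZVP//B3LYP-D3(BJ)/def2-SVP in the gas phase, in free energy (harmonic, 1 atm), above the reactant at its lowest located minimum. I change the standard state and write down a 13.7 kcal/mol barrier at ωB97M-V/def2-TZVP//B3LYP-D3(BJ)/def2-SVP in the gas phase, in free energy (harmonic, 1 M), above the reactant at its lowest located minimum.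

The low modes need a different treatment now. Grimme's treatment places the entropy of each vibration between that of a harmonic oscillator and that of a free rotor, closer to the rotor the softer the vibration, while zero-point energy and enthalpy stay harmonic. This treatment gives a 13.1 kcal/mol barrier at ωB97M-V/def2-TZVP//B3LYP-D3(BJ)/def2-SVP in the gas phase, in free energy (low modes after Grimme, 1 atm), above the reactant at its lowest located minimum. With the other standard state, I arrive at a 13.1 kcal/mol barrier at ωB97M-V/def2-TZVP//B3LYP-D3(BJ)/def2-SVP in the gas phase, in free energy (low modes after Grimme, 1 M), above the reactant at its lowest located minimum.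

Now I hold the structures still and change the level. With the saddle point and the minima on both sides kept as optimised at B3LYP-D3(BJ)/def2-SVP, the barrier in electronic energy above the reactant at its lowest located minimum in the gas phase comes to 11.4 kcal/mol at B3LYP-D3(BJ)/def2-SVP, 14.4 kcal/mol at M06-2X/6-311+G(d,p), 9.9 kcal/mol at PBE0-D3(BJ)/def2-SVP, 12.8 kcal/mol at ωB97X-D/6-311+G(d,p) and 13.9 kcal/mol at ωB97M-V/def2-TZVP.

I set each level against the one that produced the geometries. Going from B3LYP-D3(BJ)/def2-SVP to M06-2X/6-311+G(d,p)//B3LYP-D3(BJ)/def2-SVP, in electronic energy in the gas phase, raises the barrier, counted from the reactant at its lowest located minimum, by 3.0 kcal/mol. Next, going from B3LYP-D3(BJ)/def2-SVP to PBE0-D3(BJ)/def2-SVP//B3LYP-D3(BJ)/def2-SVP, in electronic energy in the gas phase, lowers the barrier, counted from the reactant at its lowest located minimum, by 1.5 kcal/mol. Then, going from B3LYP-D3(BJ)/def2-SVP to ωB97X-D/6-311+G(d,p)//B3LYP-D3(BJ)/def2-SVP, in electronic energy in the gas phase, raises the barrier, counted from the reactant at its lowest located minimum, by 1.4 kcal/mol.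

That leaves the end of the step. I get a -26.4 kcal/mol reaction energy at ωB97M-V/def2-TZVP//B3LYP-D3(BJ)/def2-SVP in the gas phase, in electronic energy, between the minima at the two ends of the path. I also have a -20.4 kcal/mol reaction energy at B3LYP-D3(BJ)/def2-SVP in the gas phase, in electronic energy, between the minima at the two ends of the path.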